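Which bonds change when these two molecules meet, and how high is the barrier?

Take the drawing first, and look at what sits on and next to each reacting atom: `C[C:7]#[N+:1][S-:4].c1coc([C:5]2=[CH:9]CCC2)n1>>C[C:7]1=[N:1][S:4][C@:5]2(c3ncco3)CCC[C@H:9]12`.

As drawn, from left to right, this step is a 1,3-dipolar cycloaddition of a nitrile sulfide to an alkene.

The nitrile sulfide, `C[C:7]#[N+:1][S-:4]`, has its reacting atoms in the chain C7, N1, S4. C7 bears a methyl group, its one substituent, and is joined to N1 by a triple bond. N1 carries the formal positive charge and is bonded to S4. S4 stands at the end of the chain, carries the formal negative charge and bears nothing further.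

The alkene, `[CH:9]1=[C:5](c2ncco2)CCC1`, is a cyclopentene with an oxazole ring as its substituent. Its double bond joins C5 and C9, and the two ends differ as drawn. C5 bears the oxazole ring, attached through the oxazole carbon that lies between the ring oxygen and the ring nitrogen, and it has no hydrogen. C9 bears one hydrogen. Three methylene groups link C5 and C9 and complete the carbocycle.

Two bonds form in this step. C7-C9 is a new bond, and it joins the methyl-bearing carbon of the nitrile sulfide to the hydrogen-bearing alkene carbon. S4-C5 is the other new bond, and it joins the sulfur end of the chain to the alkene carbon that holds the oxazole ring. As drawn, C7-N1 goes from a triple bond to a double bond, and C9-C5 drops to a single bond. The formal charges are gone from the drawing of the product.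

The product, `C[C:7]1=[N:1][S:4][C@:5]2(c3ncco3)CCC[C@H:9]12`, holds a new five-membered ring of one sulfur, one nitrogen and three carbons, fused to the carbocycle. C5 now bears S4 and the oxazole ring, and C9 bears C7 and keeps its hydrogen.

Both barriers count from the separated molecules, at B3LYP-D3(BJ)/def2-SVP in the gas phase, with geometries and harmonic frequencies of that level; in this class two molecules meet at the saddle point.

Added here is the change in zero-point energy, the energy that a molecule's vibrations keep even at absolute zero.

In electronic energy 2.8 kcal/mol, with zero-point energy 3.7 kcal/mol: this reaction's correction comes to +0.9 kcal/mol.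

Four in five of 491 counted reactions of the class show a correction from +0.7 kcal/mol to +1.3 kcal/mol, median +1.0 kcal/mol.

Among these reactions a correction of +1.0 kcal/mol brought the electronic barrier to the one with zero-point energy, within a margin of 0.3 kcal/mol, in at least four cases in five.

Here: 2.8 kcal/mol plus 1.0 kcal/mol makes 3.8 kcal/mol, against 3.7 kcal/mol computed: 0.1 kcal/mol apart, inside the margin.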